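The enamine `C/[CH:7]=[CH:2]\N` has an amino group on C2 and a methyl group on C7, and these two carbons share the double bond. Its partner `[H]/N=[C:9](/C)[OH:5]` has one central carbon, C9, which carries a methyl group, the hydroxyl oxygen O5 and the doubly bonded nitrogen of the imine. In the product `[H]/N=[C:9](/C)[CH:7](C)[CH:2](N)[OH:5]` the carbon C9 keeps its methyl group and its imine nitrogen, while the hydroxyl group stands on C2 beside the amino group. The drawn structures fix what must happen. C9-C7 forms. O5-C2 forms. C9-O5 breaks. C2-C7 drops to a single bond. The four reacting atoms C9, O5, C2 and C7 make up a ring of four atoms at the transition state.

From the structures one would expect C7 to be the nucleophilic end of the enamine, because the nitrogen lone pair should push electron density to that carbon. The forecaster reasoned that C9 would be electrophilic, so that C7 should reach for C9 at the outset. It reasoned that C2 would then take on iminium-like character and should be ready to receive the oxygen. The forecaster pictured the oxygen transfer as completing past the saddle point, so that the path would run in two stages over one barrier. The forecaster argued that cleaving a strong carbon-oxygen bond in a four-centre arrangement would be costly, and that the gas phase would give no help to charge separation. The forecaster judged that the transition state should be central, since the carbon-carbon bond would be only partly made there.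

Two conventions come before the numbers: energies are given in electronic energy at B3LYP-D3(BJ)/def2-SVP in the gas phase, unless something else is named, and a barrier is counted from the complex of the two partners, and bond orders are Wiberg bond orders in the IAO basis.

The place to look on the way from the reactant end is the carbon-carbon contact, set against the two bonds to oxygen: at 50% of the stretch of the path in which the bonds change the electronic energy at B3LYP-D3(BJ)/def2-SVP in the gas phase is 55.9 kcal/mol above the complex of the two partners, with C9-C7 at 1.77 Å (bond order 0.59), O5-C2 at 2.19 Å (0.11), C9-O5 at 1.54 Å (0.76). On the sequence of the two new bonds, the blind forecast that C9-C7 would change before O5-C2 along the path holds: along the path C9-C7 changes before O5-C2. The carbon-oxygen bond that has to go can be asked about in the same way: along the path C9-O5 lags behind C9-C7.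

Where is the top of the profile? The transition state lies at 61% of the stretch of the path in which the bonds change. As for its character, the blind forecast that the transition state would be central holds: judged by how far the bond changes have come, the transition state is central. The height of the saddle point comes out as a barrier of 61.1 kcal/mol in electronic energy above the complex of the two partners at B3LYP-D3(BJ)/def2-SVP in the gas phase. On the same geometries the second level yields a barrier of 59.8 kcal/mol in electronic energy above the complex of the two partners at ωB97M-V/def2-TZVP//B3LYP-D3(BJ)/def2-SVP in the gas phase. The blind forecast of 32.0 kcal/mol for the barrier in electronic energy above the complex of the two partners at B3LYP-D3(BJ)/def2-SVP in the gas phase came out 29.1 kcal/mol too low.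

Beyond the saddle point the thing to watch is the oxygen, which has to end up on C2. Close to the product end, at 99% of the stretch of the path in which the bonds change the electronic energy at B3LYP-D3(BJ)/def2-SVP in the gas phase is 17.0 kcal/mol above the complex of the two partners, with C9-C7 at 1.55 Å (bond order 0.95), O5-C2 at 1.53 Å (0.85), C9-O5 at 2.18 Å (0.06). Regarding the form of the whole path, the blind forecast that the path would run in two stages does not hold: the path runs in one stage.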